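`Br[C:5]#[N+:8][O-:4].CC[C:1](C(F)F)=[O:3]`

Let us begin with what the drawing gives us. C5 carries a bromine atom and is joined to N8, and N8 is joined to O4. The formal charges sit on this chain: plus on N8, minus on O4. The second partner has a carbonyl group. Its carbon, C1, bears an ethyl group and a difluoromethyl group, and its oxygen is O3. The two fluorine atoms stand on the carbon next to C1, and the bromine stands directly on C5. Here is the whole step on the board: `Br[C:5]#[N+:8][O-:4].CC[C:1](C(F)F)=[O:3]>>CC[C@:1]1(C(F)F)[O:4][N:8]=[C:5](Br)[O:3]1`

As drawn, from left to right, this step is a 1,3-dipolar cycloaddition of a nitrile oxide to a carbonyl group.

Now we read the two sides against each other. Two bonds form, C5-O3 and O4-C1. The drawing on the right has a five-membered ring, and walking round it we meet C1, O4, N8, C5 and O3. O3-C1 drops to a single bond. C5-N8 is drawn triple on the left and double on the right. O4 stays joined to N8, the formal charges are gone, and C1 now holds four single bonds: to the ethyl group, to the difluoromethyl group, to O3 and to O4. C5 keeps its bromine atom.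

Those are the drawings; the rest needs numbers. What follows is electronic energy at B3LYP-D3(BJ)/def2-SVP in the gas phase, with each barrier counted from the complex of the two partners, wherever nothing else is named. The bond orders are of Wiberg's kind, in the IAO basis.

How long are C5-O3 and O4-C1 on the climb, and where does the energy stand there? At 24% of the stretch of the path in which the bonds change, the electronic energy at B3LYP-D3(BJ)/def2-SVP in the gas phase is 12.7 kcal/mol above the complex of the two partners, with C5-O3 at 2.15 Å (bond order 0.15), O4-C1 at 2.24 Å (0.17).

Where does the transition state lie? The transition state is reached at 38% of the stretch of the path in which the bonds change.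

How high does it stand? The climb comes out as a 14.3 kcal/mol barrier at B3LYP-D3(BJ)/def2-SVP in the gas phase, in electronic energy, above the complex of the two partners. Beside it we set a 15.1 kcal/mol barrier at ωB97M-V/def2-TZVP//B3LYP-D3(BJ)/def2-SVP in the gas phase, in electronic energy, above the complex of the two partners.

How far have the two forming bonds come at the transition state? Early or late is judged here by the bond orders: on average the two forming bonds have come 28% of their way at the transition state (early under 40%, late over 60%), which makes it early; the place on the way, in per cent of the stretch, is a second measure. Along the path the bonds change in one stage.

What do C5-O3 and O4-C1 look like on the other side of the transition state? At 96% of the stretch of the path in which the bonds change, the electronic energy at B3LYP-D3(BJ)/def2-SVP in the gas phase is 22.4 kcal/mol below the complex of the two partners, with C5-O3 at 1.40 Å (bond order 1.00), O4-C1 at 1.57 Å (0.84). The path goes on beyond the point at 96% of that stretch: the energy there is still 8.5 kcal/mol above the minimum at the product end of the path. The calculation gives a -30.9 kcal/mol reaction energy at B3LYP-D3(BJ)/def2-SVP in the gas phase, in electronic energy, between the minima at the two ends of the path. This step's reaction energy is better taken from ωB97M-V/def2-TZVP, which on the same geometries gives -40.2 kcal/mol.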